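Start with what you can see in the drawings, before any energy comes into it. One molecule is `CC[C:2]#[N+:1][CH2-:7]`. C2 carries an ethyl group and is joined to N1 by a triple bond, while N1 is joined to C7, a bare methylene end. As drawn, N1 bears a positive charge and C7 a negative one. The other molecule is `C[C:8](C(F)(F)F)=[CH2:5]`. C8 carries a methyl group and a trifluoromethyl group, and C5, at the other end of the double bond, is a methylene end with neither. So you have two molecules, each with one substituted end and one unsubstituted end.

In how many ways can these ends meet? In two. On the substituted carbon at substituted carbon path, C2-C8 and C7-C5 form: `CC[C:2]#[N+:1][CH2-:7].C[C:8](C(F)(F)F)=[CH2:5]>>CC[C:2]1=[N:1][CH2:7][CH2:5][C@:8]1(C)C(F)(F)F`. On the substituted carbon at unsubstituted carbon path, C2-C5 and C7-C8 form: `CC[C:2]#[N+:1][CH2-:7].C[C:8](C(F)(F)F)=[CH2:5]>>CC[C:2]1=[N:1][CH2:7][C@:8](C)(C(F)(F)F)[CH2:5]1`. Each path makes two bonds and closes a ring of five atoms. Compare the products, `CC[C:2]1=[N:1][CH2:7][CH2:5][C@:8]1(C)C(F)(F)F` and `CC[C:2]1=[N:1][CH2:7][C@:8](C)(C(F)(F)F)[CH2:5]1`. In both, C2 is doubly bonded to N1, C8-C5 drops to a single bond, and C8 has four carbon neighbours. In one product C8 sits directly beside C2, and in the other C5 stands between them.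

What would you forecast from these structures alone? The forecaster reasoned that C2 would carry the largest coefficient of the filled frontier orbital. It reasoned that the trifluoromethyl group would draw electron density from the double bond and leave C5 as the site for a nucleophile to attack. The forecaster argued that C2 with its ethyl group would meet C8 awkwardly, while bare C7 should approach C8 with less trouble. The forecaster expected that the substituted carbon at unsubstituted carbon path would have the lower barrier.

First, the convention for the energies: the setting, unless another is named: electronic energy, ωB97M-V/def2-TZVP//B3LYP-D3(BJ)/def2-SVP, the gas phase, with a barrier measured from the separated molecules. The blind forecast that the substituted carbon at unsubstituted carbon path would have the lower barrier does not hold: the barrier in electronic energy above the separated molecules at ωB97M-V/def2-TZVP//B3LYP-D3(BJ)/def2-SVP in the gas phase on the substituted carbon at substituted carbon path, 2.3 kcal/mol, and that on the substituted carbon at unsubstituted carbon path, 3.1 kcal/mol, are about the same.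

Now look inside the two saddle points, and fix your terms for that: by bond order is meant the Wiberg bond order in the IAO basis, by charge the IAO charge, at B3LYP-D3(BJ)/def2-SVP. Take the path that joins C2 to C8, and look at its two forming bonds. C7-C5 at the transition state of the substituted carbon at substituted carbon path, 2.52 Å, is longer than C2-C8, 2.47 Å. C7-C5 and C2-C8 are about equally far along at the transition state of the substituted carbon at substituted carbon path. Now look in the same way at the path that joins C2 to C5. C7-C8 at the transition state of the substituted carbon at unsubstituted carbon path, 2.62 Å, is longer than C2-C5, 2.40 Å. And how far has each path travelled from the separate molecules? The transition state is early in both paths.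

Back to the energies: how wide is the gap between the two barriers? The barrier in electronic energy above the separated molecules at ωB97M-V/def2-TZVP//B3LYP-D3(BJ)/def2-SVP in the gas phase of the substituted carbon at unsubstituted carbon path and that of the substituted carbon at substituted carbon path lie 0.8 kcal/mol apart, which counts as about the same. The substituted carbon at substituted carbon path and the substituted carbon at unsubstituted carbon path lie too close to name a winner.

Next, look at the two carbons of the old double bond. The substituted carbon at substituted carbon path has -0.06 e on C8 at the transition state of the substituted carbon at substituted carbon path and -0.31 e on C5. The substituted carbon at unsubstituted carbon path has -0.28 e on C5 at the transition state of the substituted carbon at unsubstituted carbon path and -0.09 e on C8. And the two atoms of the other molecule that form the new bonds? The two paths are about the same in the charge on C2 and the charge on C7, all at the transition state.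

What about the far end of each path, the two rings you compared at the start? The reaction energy in electronic energy between the separate, relaxed molecules of the two sides at ωB97M-V/def2-TZVP//B3LYP-D3(BJ)/def2-SVP in the gas phase on the substituted carbon at substituted carbon path, -79.2 kcal/mol, is higher than that on the substituted carbon at unsubstituted carbon path, -80.9 kcal/mol. One question remains for you: what do the barriers look like with the method that supplied the geometries? The barrier in electronic energy above the separated molecules at B3LYP-D3(BJ)/def2-SVP in the gas phase on the substituted carbon at substituted carbon path, -1.0 kcal/mol, and that on the substituted carbon at unsubstituted carbon path, -0.1 kcal/mol, are about the same.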